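The atoms and their connections stay the same on both sides of the step, in `O=c1c2ccccc2[o:4][c:7]([C:2]([NH:3][c:6]2nn(C)n[n:8]2)=[O:5])[cH:1]1` (compound P) and equally in `Fc1cc(c[cH:10][c:16]1[NH:17][C:15]([C:11](N[C@H]([C@H]1NCCCC1)c1sc(CO)c(n1)C)=[O:12])=[O:14])C` (compound Q). Each shows a turn around the carbon-nitrogen bond in an N-aryl amide. In both drawings the nitrogen of the moving bond, N3 in compound P and N17 in compound Q, carries a hydrogen, a carbonyl carbon and a carbon of an aromatic ring, and the acyl side of each molecule holds a further oxygen that this hydrogen can face. The origin of the energies and structures is a neural network potential named OrbMol v2. The drawings part at the groups on these atoms. In compound P the aromatic ring on N3 is a tetrazole with a methyl group on a ring nitrogen, attached through C6, and C2 is bonded to C7 of a chromone, whose ring oxygen O4 sits on that same carbon. In compound Q the aromatic ring on N17 is a benzene with a fluorine beside C16 and a methyl group opposite it, and C15 is bonded to a second carbonyl carbon, C11, which bears O12. These molecules differ in more than the groups next to the axis. Beyond C11 an amide nitrogen leads to a carbon bearing a thiazole and a piperidine.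

Compound P is taken first. The side of O5 of compound P is held by C6 in the first minimum and by H3 in the second minimum. In the first minimum the torsion angle O5-C2-N3-H3 of compound P is about -175°, at the transition state 69°, in the second minimum about 10°, and the dihedral angle O5-C2-N3-C6 of compound P is about 0° in the first minimum, -62° at the transition state and about -160° in the second minimum. At the saddle point both groups on N3 of compound P lean toward O5, one on each face of the carbonyl plane. How does the bond itself answer this turn? C2-N3 of compound P moves from 1.37 Å through 1.44 Å in the transition state to 1.38 Å, while C2-C7 of compound P moves from 1.51 Å through 1.50 Å at the saddle to 1.50 Å. What happens at the nitrogen? The sum of the three bond angles at N3 of compound P is 360° in the first minimum, about 340° in the transition structure and 359° in the second minimum. What becomes of the contact on the acyl side? The contact H3···O4 of compound P goes from 2.2 Å in the first minimum to 3.3 Å in the transition structure and to 3.7 Å in the second minimum. The motion reaches beyond the axis. The group joined through C6-N3 of compound P turns as well. At the transition state the twist about C6-N3 (zero when flat) of compound P comes to about 35°; it is about 65° in the first minimum and about 20° in the second minimum. The group joined through C2-C7 of compound P turns as well. At the saddle point the tilt about C2-C7, counted from flat, of compound P comes to about 5°; it is about 0° in the first minimum and about 40° in the second minimum. Values are gas-phase electronic energy, measured from the starting form. The path passes a saddle point 13.2 kcal/mol above the start for compound P. One starting conformer of each molecule was followed. The end minus the start of compound P comes to 0.1 kcal/mol, and the two count as level. OrbMol v2 stands in for ωB97M-V/def2-TZVPD.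

Compound Q is treated in the same order. C16 and H17 of compound Q trade places: C16 is on the side of O14 in the first minimum, H17 in the second minimum. At the saddle point the dihedral angle O14-C15-N17-H17 of compound Q comes to 123°; it is about 175° in the first minimum and about 0° in the second minimum, and at the saddle point the torsion angle O14-C15-N17-C16 of compound Q comes to -114°; it is about 0° in the first minimum and about -165° in the second minimum. At the saddle point C16 and H17 of compound Q straddle the carbonyl plane and lean away from O14. What does the carbonyl unit do during the turn? C15-N17 of compound Q moves from 1.35 Å through 1.43 Å at the saddle to 1.36 Å, and C15-O14 of compound Q is 1.21 Å in the first minimum, 1.19 Å at the saddle point and 1.21 Å in the second minimum. How far does the nitrogen leave its starting shape? In the first minimum the total of the bond angles around N17 of compound Q is 360°, at the saddle point about 335°, in the second minimum 359°. How does the contact with the second carbonyl oxygen fare? At the saddle point H17···O12 of compound Q comes to 2.6 Å; it is 2.2 Å in the first minimum and 3.8 Å in the second minimum. The group joined through C16-N17 of compound Q turns as well. In the first minimum the departure from flat about C16-N17 of compound Q is about 60°, at the saddle point about 20°, in the second minimum about 45°. The departure from flat about C15-C11 of compound Q is about 0° in the first minimum, about 10° in the transition structure and about 20° in the second minimum. The step demands a climb of 18.9 kcal/mol to the saddle point for compound Q. The second minimum faces a barrier of 14.8 kcal/mol for the way back of compound Q. One way over the top was computed per molecule, and more may exist. The step of compound Q ends 4.1 kcal/mol above its start. The barrier of compound Q is 5.7 kcal/mol higher than that of compound P.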